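One partner, `C[C:6]#[N+:9][CH2-:7]`, is a chain of three heavy atoms: a methyl group sits on C6, the positively charged N9 stands in the middle, and C7 is a negatively charged methylene end. The other partner, `COc1ccccc1[C:3]#[C:8]C`, is an internal alkyne: C3 bears an aryl ring with a methoxy group ortho to the point of attachment, and C8 bears a methyl group. The product is drawn as `COc1ccccc1[C:3]1=[C:8](C)[C:6](C)=[N:9][CH2:7]1`. The step drawn here, read from left to right, is a 1,3-dipolar cycloaddition of a nitrile ylide to an alkyne.

The formal charges of the starting materials all lie in the nitrile ylide, and the alkyne is neutral. Two bonds form between the partners. C6, the carbon with the methyl group, bonds to C8, the methyl-bearing carbon of the alkyne, in the new bond C6-C8. C7, the methylene end, bonds to C3, the alkyne carbon that bears the aryl ring, in the new bond C7-C3. C6-N9 is drawn as a triple bond in the nitrile ylide and as a double bond in the product. C8-C3 is likewise drawn triple in the alkyne and double in the product. What is new in the product is a neutral five-membered ring closed by the two new bonds, with C7 as its methylene member between N9 and C3.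

Both barriers count from the separated molecules, at B3LYP-D3(BJ)/def2-SVP in the gas phase, with geometries and harmonic frequencies of that level; in this class two molecules meet at the saddle point. The energy that vibrations keep at absolute zero, the zero-point energy, differs between starting point and saddle point: that difference is added to the electronic barrier. A correction of +0.8 kcal/mol leads from this step's barrier of 6.2 kcal/mol in electronic energy to 7.0 kcal/mol with zero-point energy. +0.9 kcal/mol is the median correction over 167 of the class's steps, and +0.5 kcal/mol to +1.2 kcal/mol holds four in five of them; the step told here lies inside that range. On a further step of the class add 0.9 kcal/mol to the electronic barrier and keep a margin of 0.4 kcal/mol: that held in at least four of five counted steps. 6.2 kcal/mol plus 0.9 kcal/mol makes 7.1 kcal/mol; computed: 7.0 kcal/mol; the gap, 0.1 kcal/mol, lies inside the margin.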